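A: Both sides of the step hold the same atoms and the same bonds, and one drawing serves for start and end: `[CH:6]([c:2]1[c:11](-[c:1]2[n:8]([CH2:4]C=C)c(=O)c3ccccc3[cH:9]2)[cH:5]cc(c1)OC)=[O:12]`. The moving part is C1-C11, the bond joining a six-membered lactam ring to a benzene ring. The lactam ring is fused to a benzo ring, its carbonyl stands beside N8, and a methoxy group sits opposite C11 on the benzene ring.

B: The step is the passage of two joined aromatic rings through a common plane.

A: What produced the figures?

B: A neural network potential named OrbMol v2 provided energies and coordinates.

A: The forecaster, shown only the drawing and the motion, began from the neighbours of the moving bond and saw a large group and a small one on each ring. It judged that the allyl methylene and the formyl group could not both lie near the plane, and it set the rings near perpendicular at the start, a little short of that on account of a faint attraction between the formyl group and the lactam ring. It took the flat form in question as the kinder one, with the allyl methylene passing H5 and the formyl group passing H9 instead of the allyl and formyl groups meeting each other. That pair of contacts reminded it of a methyl group going past a hydrogen, twice over, in a doubly substituted biaryl. It reckoned that the lactam carbonyl pinned the allyl group and that the benzo ring backed up H9, both adding to the cost. Against that it set the formyl group turning its smaller face, the bonds splaying, the rings buckling and a little conjugation gained. It then committed to a single figure for the barrier.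

B: Now the calculation. Next to the axis, C9 bears a hydrogen, N8 bears a methylene carbon, C5 bears a hydrogen and C2 bears an acyl carbon. In the flat form N8 lines up with C5, and C9 with C2. The angle between the two ring planes moves from about 80° through 3° at the saddle to about 85°. The guess for the twist at the start, 76°, lay about 4° too narrow.

A: The contacts come next. Where N8 passes C5, the nearest approach is H4···H5 at 2.07 Å. Where C9 passes C2, H9···H6 closes to 2.01 Å in the transition state. The torsion N8-C1-C11-C2 is -178° in the transition structure. In the first minimum the angle C1-C11-C2 is 123°, at the transition state 123°, in the second minimum 122°. The group joined through C2-C6 turns as well.

B: Counting starts at the first minimum, in gas-phase electronic energy, where nothing else is named. The computation gives a 20.9 kcal/mol barrier in electronic energy. A single initial conformer lies behind the barrier. On the barrier in electronic energy the forecaster offered 18.0 kcal/mol, which is 2.9 kcal/mol too low.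

A: The potential stands in for ωB97M-V/def2-TZVPD.

B: Alongside that figure stands a free energy barrier of 22.3 kcal/mol at 298 K (low modes after Grimme). The end minus the start is 0.0 kcal/mol in electronic energy, too little to call one the lower. The free energy of the step at 298 K comes to -0.3 kcal/mol.

A: Only this passage was computed, not the one that brings N8 past C2.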